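`FC(F)(F)[C:3]#[N+:9][O-:1].O=[N+]([O-])c1ccc([N:6]=[C:2]=O)cc1`

One group is swapped between these two reactions: the trifluoromethyl group on C3 of `[O-:1][N+:9]#[C:3]C(F)(F)F` is replaced by the methyl group on C3 of `CC#[N+][O-]`. Everything else is shared, and the partner in both cases is `O=C=Nc1ccc([N+](=O)[O-])cc1`. Drawn out with labels, the trifluoromethyl reaction is `FC(F)(F)[C:3]#[N+:9][O-:1].O=[N+]([O-])c1ccc([N:6]=[C:2]=O)cc1>>O=[N+]([O-])c1ccc(-[n:6]2[c:3](C(F)(F)F)[n:9][o:1][c:2]2=O)cc1`.

Reading the drawing, C3 picks up a new bond to N6 and O1 picks up a new bond to C2, so a ring of five atoms closes through C3, N9, O1, C2 and N6. The swapped group therefore sits directly on a reacting atom, C3, while O1 lies two bonds from C3, through N9.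

For a chemist planning this ring closure, the questions are plain. How high is the barrier with each group? How long is the new bond at C3 at the transition state in each case, and how far has it come? What happens at O1-C2, at the other end of the new ring? And where does each reaction finish?

Before any number, the ground rules: the level is ωB97M-V/def2-TZVP//B3LYP-D3(BJ)/def2-SVP in the gas phase, the energies are given in electronic energy and a barrier is counted from the separated molecules, unless something else is named. Taking the barrier, from the methyl member to the trifluoromethyl member the barrier in electronic energy above the separated molecules at ωB97M-V/def2-TZVP//B3LYP-D3(BJ)/def2-SVP in the gas phase goes up by 5.4 kcal/mol, from 17.9 kcal/mol to 23.3 kcal/mol.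

Next come the two transition states, each with the reacting atoms in a ring of five atoms. The swapped group stands on C3. The bond to ask about next is C3-N6, the one that forms at that very carbon. In the optimised geometries, C3-N6 at the transition state of the trifluoromethyl member, 2.09 Å, is shorter than that bond at the transition state of the methyl member, 2.26 Å. A length is one view of a bond on its way; the other is its bond order, and bond orders are Wiberg bond orders in the IAO basis, at B3LYP-D3(BJ)/def2-SVP. At C3-N6, then, the share of its change in bond order that C3-N6 has made at the transition state of the methyl member, 19%, is smaller than that at the transition state of the trifluoromethyl member, 26%.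

Now O1-C2, the bond that closes the ring at the other end, read the same two ways. O1-C2 at the transition state of the methyl member, 1.91 Å, is shorter than that bond at the transition state of the trifluoromethyl member, 2.16 Å. On bond order, the share of its change in bond order that O1-C2 has made at the transition state of the methyl member, 34%, is larger than that at the transition state of the trifluoromethyl member, 22%.

Within the trifluoromethyl structure alone, how do the two new bonds stand against each other? C3-N6 and O1-C2 are about equally far along at the transition state of the trifluoromethyl member. And where do the two saddle points sit along the path? The transition state is early in both members.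

The step ends at `O=c1onc(C(F)(F)F)n1-c1ccc([N+](=O)[O-])cc1` for the trifluoromethyl group and at `Cc1noc(=O)n1-c1ccc([N+](=O)[O-])cc1` for the methyl group. Comparing the two finishes, the reaction energy in electronic energy between the separate, relaxed molecules of the two sides at ωB97M-V/def2-TZVP//B3LYP-D3(BJ)/def2-SVP in the gas phase for the methyl member, -54.9 kcal/mol, and that for the trifluoromethyl member, -54.9 kcal/mol, are about the same.

And the O1-C2 distance at the transition state, does it go along with the barrier in this pair?

In this pair the lower barrier in electronic energy above the separated molecules at ωB97M-V/def2-TZVP//B3LYP-D3(BJ)/def2-SVP in the gas phase goes with the shorter O1-C2 distance at the transition state.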